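`[CH:7]#[N+:2][CH2-:8].FC(F)C[C:3]#[CH:6]>>FC(F)C[C:3]1=[CH:6][CH2:8][N:2]=[CH:7]1`

`c1ccc([C:7]#[N+:2][CH2-:8])cc1.FC(F)C[C:3]#[CH:6]>>FC(F)C[C:3]1=[CH:6][CH2:8][N:2]=[C:7]1c1ccccc1`

The two reactions shown share their class: either one, taken from left to right as drawn, is a 1,3-dipolar cycloaddition of a nitrile ylide to an alkyne.

Both the hydrogen member and the phenyl member use the same alkyne: C6 is the terminal alkyne carbon with its hydrogen, and C3 carries a methylene linked to a carbon with two fluorines. The left-hand side of each reaction is two separate molecules, that alkyne and a nitrile ylide. In the ylide, C7 is triple-bonded to N2, and N2 is singly bonded to the methylene carbon C8; as drawn, N2 carries a formal plus charge and C8 a formal minus charge. The right-hand side of each reaction is one molecule built on a five-membered ring of four carbons and one nitrogen.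

Reading across the arrow, the right-hand side has two bonds that the left-hand side lacks: C7-C3 and C8-C6. C3-C6, a triple bond on the left, is a double bond in the ring. C7 and N2, triple-bonded on the left, are joined by a double bond on the right. No bond is drawn as broken outright, and the formal charges are gone.

The one group that differs is the substituent on C7: a hydrogen in the hydrogen member, a phenyl ring in the phenyl member. It sits directly on an atom whose bonds change, on both sides. On the left it is attached to the ylide's triple-bonded carbon; on the right, to the ring carbon between N2 and C3.

Neither the level nor the medium changes: each number is a reaction energy at B3LYP-D3(BJ)/def2-SVP in the gas phase; for both members the reaction energy is taken between the separate, relaxed molecules of the two sides, right-hand side less left-hand side; the same structures, optimised at B3LYP-D3(BJ)/def2-SVP, are used for both kinds of energy, and the harmonic frequencies come from that level; two reaction energies within 1.0 kcal/mol of each other are too close to call; otherwise the more negative one is named as the lower; the conditions behind a free energy are an ideal gas at 1 atm for each molecule, and 298.15 K; where two molecules become one, the free motion of two is traded for vibration in one, and the entropy so lost puts the reaction energy in free energy above the electronic one.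

The hydrogen member's reaction energy in electronic energy amounts to -93.4 kcal/mol, the phenyl member's to -92.6 kcal/mol: too close to call, the difference being 0.8 kcal/mol.

In free energy the hydrogen member shows a reaction energy of -74.5 kcal/mol, the phenyl member one of -72.7 kcal/mol: a difference of 1.8 kcal/mol, and the hydrogen member lies lower.

The difference, the phenyl member's reaction energy less the hydrogen member's, is what a formal exchange would cost or give: the phenyl member's reaction forwards together with the hydrogen member's backwards.

The step from electronic energy to free energy changes the reaction energy of the hydrogen member by +18.9 kcal/mol and that of the phenyl member by +19.9 kcal/mol; the difference between the two changes by 1.0 kcal/mol, from +0.8 kcal/mol to +1.8 kcal/mol.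

The count for this class covers 175 pairs built from 187 reactions: 0.4 kcal/mol is the median size of a difference's change, 19.3 kcal/mol that of a reaction energy's shift; in eight pairs out of ten the change is 0.8 kcal/mol or less; a lower member can be named in electronic energy in 99 pairs: in free energy the same member is lower in 82, the other in none, and the call is too close in 17; the pairs counted for the class include this pair.

For one more pair from the class, no correction is applied: the difference in electronic energy is taken over in free energy, and eight times out of ten that misses by 0.8 kcal/mol or less; the lower member stays the lower in 82 of 99 pairs that can be ranked; a difference changes by 0.4 kcal/mol in the median, a reaction energy on its own shifts by 19.3 kcal/mol: at least twice as much; what is measured is the change of the kind of energy, not the error of the harmonic treatment.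

The rule, applied to this pair, misses by 1.0 kcal/mol, outside the 0.8 kcal/mol allowed; no ranking can be given in electronic energy; in free energy the hydrogen member is the lower.

How often such an estimate holds was counted on some computed cases of the class; for further cases it may hold less often.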